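The methyl member: `CC1(C)C[C@H:9]2[CH:6]=[N:8][C@:5]1(C)[N:3]=[N:4]2>>CC1(C)C[CH:9]=[CH:6][N:8]=[C:5]1C.[N:4]#[N:3]`. The methylsulfonyl member: `C[C@]1(S(C)(=O)=O)C[C@H:9]2[CH:6]=[N:8][C@:5]1(C)[N:3]=[N:4]2>>C[C@]1(S(C)(=O)=O)C[CH:9]=[CH:6][N:8]=[C:5]1C.[N:4]#[N:3]`. Read from left to right, both reactions drawn here are of one class: each is a retro-Diels-Alder loss of dinitrogen from the bridged adduct of an azine and an alkene or allene.

The single change between the two structures is one substituent on the ring carbon bonded to C5: a methyl group in the methyl member, a methylsulfonyl group, attached through sulfur, in the methylsulfonyl member. That ring carbon carries a second methyl group in both members. The changed group therefore sits next to C5, an atom that loses a bond, and a methylene carbon separates its ring carbon from C9. Each reactant is a bridged bicycle with C5 and C9 as bridgeheads. Three two-atom bridges join them: N3-N4, drawn as a double bond; N8 and C6, also joined by a double bond; and the substituted ring carbon with the methylene carbon. In both reactions C5-N3 and N4-C9 break, and no previously unbonded pair of atoms becomes bonded. N3-N4 rises to a triple bond, C6-N8 drops to a single bond, and C5-N8 and C9-C6 each rise to a double bond. The products are dinitrogen and a six-membered ring containing N8, with the substituents of the reactant in place.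

Each structure is optimised at B3LYP-D3(BJ)/def2-SVP, and the harmonic frequencies are computed on it at the same level; for either member a barrier is the height above the reactant at its lowest located minimum; the numbers compared are barriers at B3LYP-D3(BJ)/def2-SVP in the gas phase; at 1.0 kcal/mol or less a gap counts as too close to call; a zero-point-corrected energy holds the electronic energy and the zero-point energy of the harmonic vibrations. For the methyl member the barrier in electronic energy is 6.8 kcal/mol, for the methylsulfonyl member it is 5.1 kcal/mol; the gap is 1.7 kcal/mol, and the lower barrier is the methylsulfonyl member's. In the zero-point-corrected energy the barrier is 5.1 kcal/mol for the methyl member and 3.4 kcal/mol for the methylsulfonyl member; the methylsulfonyl member's is the lower by 1.7 kcal/mol. The barriers move by -1.7 kcal/mol for the methyl member and by -1.7 kcal/mol for the methylsulfonyl member between electronic energy and the zero-point-corrected energy; the gap, the methylsulfonyl member's barrier less the methyl member's, stays at -1.7 kcal/mol: unchanged to the tenth. Among 416 counted pairs that 385 reactions of the class form, by size, the median move is 1.9 kcal/mol for a barrier and 0.1 kcal/mol for a gap, and eight gaps of ten move by 0.1 kcal/mol or less; of the 71 pairs whose gap is called in electronic energy, the order in the zero-point-corrected energy is the same in 59, the reverse in none and too close to call in 12; this pair is one of those counted. Turning to a further pair of the class, the estimate of the gap in the zero-point-corrected energy is the gap in electronic energy, to within 0.1 kcal/mol in eight cases of ten; against a gap's 0.1 kcal/mol, a barrier's own median move is 1.9 kcal/mol: twice as much or more; these numbers leave aside how near the harmonic treatment comes to the truth. Worked on this pair: a move of 0.0 kcal/mol, within the allowance of 0.1 kcal/mol; the pair's order holds: the methylsulfonyl member has the lower barrier in electronic energy and in the zero-point-corrected energy.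

How often such an estimate holds was counted on some computed cases of the class; for further cases it may hold less often.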